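Take `[NH:6]=[NH+:3][NH-:1].COC(=O)[CH:4]=[CH2:9]>>COC(=O)[C@@H:4]1[NH:1][NH:3][NH:6][CH2:9]1`: the bonds you have to make are N6-C9 and N1-C4, and no bond has to break outright. The step drawn here, read from left to right, is a 1,3-dipolar cycloaddition of an azimine to an alkene. What is on the left? `[NH:6]=[NH+:3][NH-:1]` is the azimine, an open chain of three nitrogens, N6, N3 and N1, with one hydrogen on each, a formal positive charge on N3 and a formal negative charge on N1. Its partner `[CH2:9]=[CH:4]C(=O)OC` is the alkene, a methyl ester in which C4 bears the ester group and C9 is the methylene end. What happens to the double bonds? N6-N3 drops to a single bond, and C9-C4 drops to a single bond. What is on the right? `COC(=O)[C@H:4]1[CH2:9][NH:6][NH:3][NH:1]1` is one neutral molecule, a five-membered ring of three nitrogens and two carbons. The formal charges on N3 and N1 are gone. C4, with the ester group on it, is now a stereocentre, drawn with one definite configuration.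

For both reaction energies the reactant side's energy is taken off the product side's: a difference between the separate, relaxed molecules of the two sides; the class is one in which two molecules become one; the level is B3LYP-D3(BJ)/def2-SVP in the gas phase, for geometries and harmonic frequencies too; each species counts as an ideal gas at 1 atm, 298.15 K. The electronic reaction energy of this step, -33.2 kcal/mol, becomes -16.7 kcal/mol in free energy: the correction amounts to +16.5 kcal/mol. The entropy term alone comes to +13.0 kcal/mol: the product is one molecule where two moved and turned freely, and that motion is now vibration; the remaining +3.5 kcal/mol of the correction comes from zero-point energy and thermal enthalpy. Whatever the class, over 22,021 computed steps in which two molecules become one, the largest with 28 non-hydrogen atoms, +18.1 kcal/mol is the median correction, and from +16.1 kcal/mol to +19.7 kcal/mol lie four in five; where no class is known, add 18.1 kcal/mol to the electronic reaction energy and keep a margin of 2.0 kcal/mol. The margin is too narrow for some kinds of joining, though, whose correction is only about 15 kcal/mol. Counting this class alone, 232 steps give a median correction of +19.0 kcal/mol, four in five between +17.4 kcal/mol and +19.8 kcal/mol; this step lies under that range. The class's rule gives a further step's reaction energy in free energy as its electronic reaction energy plus 19.0 kcal/mol, give or take 1.6 kcal/mol, as far as that range reaches from the median; what the margin covers is the correction's spread, not the error of a reaction energy. Here the rule by the count of molecules yields -15.1 kcal/mol and the calculation -16.7 kcal/mol: a gap of 1.6 kcal/mol, inside that rule's margin of 2.0 kcal/mol. With the class's median instead, -33.2 kcal/mol plus 19.0 kcal/mol makes -14.2 kcal/mol, 2.5 kcal/mol away from the computed -16.7 kcal/mol, outside the class's margin of 1.6 kcal/mol; here the coarser rule comes nearer.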